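`Cl[C:3]1=[C:10](c2ccoc2)[O:8][C:6](=[O:9])[C:2]1=[O:7]`

A: Start with what sits on the ring. Chlorine sits on C3, a furan ring sits on C10, and C3 and C10 share a double bond. O8 joins C10 to C6, C6 carries the carbonyl oxygen O9, and its neighbour C2 carries the carbonyl oxygen O7. C2 closes back onto C3.

B: How big is that ring as drawn?

A: Five members.

B: And the step?

A: Drawn with its labels, the reaction is `Cl[C:3]1=[C:10](c2ccoc2)[O:8][C:6](=[O:9])[C:2]1=[O:7]>>[O+:9]#[C-:6].Cl[C:3]([C:10](c1ccoc1)=[O:8])=[C:2]=[O:7]`.

B: As drawn, from left to right, this step is a loss of carbon monoxide from a furan-2,3-dione to an alpha-oxoketene.

A: Read the two sides against each other. O8-C6 and C6-C2 break, and C6 departs with O9 as a separate small molecule. O8-C10 rises to a double bond, C2-C3 rises to a double bond, C6-O9 rises to a triple bond, and C3-C10 drops to a single bond. On the right, C2 stands between C3 and O7 in the ketene unit, and C10 carries O8 as a ketone oxygen next to the furan ring. The chlorine stays on C3.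

B: Two ring bonds to one carbon must go. What sequence would one expect from the structures alone?

A: The forecaster reasoned that C6-C2 would stretch first and be largely cleaved at the transition state. It argued that a bond between two carbonyl carbons should be weak. It thought C2 would need only to lose C6 to become the central ketene carbon.

B: And O8-C6?

A: The forecaster expected O8-C6 to lag and to snap afterward. It assumed this bond would have partial double-bond character, but mistakenly traced that to conjugation with the furan ring, when the source is lactone resonance of O8 with the C6-O9 carbonyl. It pictured O8 becoming the ketone oxygen only once the carbon-carbon bond had gone.

B: Where on the path would the saddle point be expected, then?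

A: The forecaster reasoned that the product pair would lie above the cyclic reactant. It concluded that the transition state would come late.

B: And its height, and the shape of the path?

A: The forecaster expected the barrier of a thermal but accessible fragmentation. It judged that one transition state would govern a single continuous descent and that the path would run in one stage.

B: Then to the calculation. On what footing do its numbers stand?

A: For all that comes, barriers are counted from the minimum at the reactant end of the path; unless something else is named they are given in electronic energy, in the gas phase, at B3LYP-D3(BJ)/def2-SVP. Alongside them, the bond orders are of Wiberg's kind, in the IAO basis and the charges are IAO charges.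

B: Which atoms do I watch on the climb?

A: Watch C6 and its two ring neighbours, O8 and C2. 51% into the stretch of the path in which the bonds change, the electronic energy at B3LYP-D3(BJ)/def2-SVP in the gas phase stands at 35.3 kcal/mol above the minimum at the reactant end of the path; O8-C6 is 2.11 Å long (bond order 0.23), C6-C2 is 2.11 Å long (0.34).

B: Where does the transition state lie, and how high?

A: The transition state comes at 57% of the stretch of the path in which the bonds change. The calculation finds a barrier in electronic energy above the minimum at the reactant end of the path at B3LYP-D3(BJ)/def2-SVP in the gas phase that comes to 35.5 kcal/mol. Beside it stands a barrier in electronic energy above the minimum at the reactant end of the path at ωB97M-V/def2-TZVP//B3LYP-D3(BJ)/def2-SVP in the gas phase that comes to 33.9 kcal/mol.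

B: Take the height, then the position.

A: On the height, the blind forecast of 33.0 kcal/mol for the barrier in electronic energy above the minimum at the reactant end of the path at B3LYP-D3(BJ)/def2-SVP in the gas phase lies 2.5 kcal/mol under the calculated value. As to where the saddle point stands, the blind forecast that the transition state would be late holds: judged by how far the bond changes have come, the transition state is late.

B: Do the two ring bonds at C6 go together or one after the other?

A: O8-C6 reaches half of its change at 26% of the stretch of the path in which the bonds change. For the carbon-carbon bond, C6-C2 reaches half of its change at 43% of that stretch. The blind forecast that C6-C2 would change before O8-C6 along the path does not hold: along the path C6-C2 lags behind O8-C6.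

B: And the form of the path as a whole?

A: Regarding that form, the forecast that the path would run in one stage holds: the path has a single stage.

B: What remains to see on the far side of the saddle point?

A: Look once more at O8-C6 and C6-C2. 98% into the stretch of the path in which the bonds change, the electronic energy at B3LYP-D3(BJ)/def2-SVP in the gas phase stands at 32.2 kcal/mol above the minimum at the reactant end of the path; O8-C6 is 2.49 Å long (bond order 0.07), C6-C2 is 2.69 Å long (0.05). At 98% of that stretch the path is not yet at its end: the energy there lies 6.0 kcal/mol above the minimum at the product end of the path. The step carries a reaction energy of 26.2 kcal/mol in electronic energy between the minima at the two ends of the path at B3LYP-D3(BJ)/def2-SVP in the gas phase.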